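Question: which bonds change in the step `CC[S+:1]([CH2:3][CH3:6])[CH-:4]c1ccccc1F>>[CH2:6]=[CH2:3].CC[S:1][CH2:4]c1ccccc1F`, and how high is its barrier?

The reactant `CC[S+:1]([CH-:4]c1ccccc1F)[CH2:3][CH3:6]` is a sulfonium ylide. S1 carries a formal positive charge, and C4, bonded directly to it, carries a formal negative charge. S1 bears three carbon groups: an unlabelled ethyl group, a second ethyl group made up of C3 and C6, and C4. C3 is the methylene carbon on S1, and C6 is the methyl carbon on C3, with H6 among its three hydrogens. C4 bears one hydrogen and an ortho-fluorophenyl ring, the fluorine standing on the ring carbon next to the one bonded to C4.

As drawn, from left to right, this step is an alpha',beta elimination of a free sulfonium ylide over five centres, the ylide carbon taking the beta hydrogen, giving an alkene and a sulfide.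

One bond forms and two break. H6 is the hydrogen that changes carbon: H6-C6 breaks and H6-C4 forms. C3-S1 breaks in the same step, and C6-C3 rises to a double bond. The products are ethene `[CH2:6]=[CH2:3]`, made up of C6 and C3, and the neutral sulfide `CC[S:1][CH2:4]c1ccccc1F`, in which C4 now bears two hydrogens, the former H6 among them, and S1 holds two carbon groups.

In the steps of this class one molecule passes through the saddle point; either barrier is a height above the reactant at its lowest located minimum; energies, harmonic frequencies and geometries are from B3LYP-D3(BJ)/def2-SVP, gas phase. Vibrations keep half a quantum each even at absolute zero: the zero-point energy; its change on the way to the saddle point goes into the barrier. This step's correction, -2.6 kcal/mol, is the barrier with zero-point energy, 9.9 kcal/mol, less the electronic barrier, 12.5 kcal/mol. Counted over 62 of the class's steps, the correction has a median of -2.2 kcal/mol; the middle four fifths reach from -2.4 kcal/mol to -1.9 kcal/mol; the step told here lies under that range. Expect a further step's barrier with zero-point energy to be its electronic barrier less 2.2 kcal/mol, with a margin of 0.3 kcal/mol, as in at least four of five counted steps of the class. Tried on this step: 12.5 kcal/mol with 2.2 kcal/mol taken off comes to 10.3 kcal/mol; the calculation gives 9.9 kcal/mol: 0.4 kcal/mol off, outside the margin. With the geometries unchanged, a better level, ωB97M-V/def2-TZVP, gives this step an electronic barrier of 22.1 kcal/mol.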